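`C=C[N:6]=[N+:7]=[N-:1].C/[CH:8]=[CH:3]/[N+](=O)[O-]`

Student: How high is the barrier for this step, and how far does the number depend on the level of theory?

Tutor: The bonds that have to be made are N6-C8 and N1-C3, and the drawing breaks none: `C=C[N:6]=[N+:7]=[N-:1].C/[CH:8]=[CH:3]/[N+](=O)[O-]>>C=C[N:6]1[N:7]=[N:1][C@H:3]([N+](=O)[O-])[C@H:8]1C`. Let us take the two molecules one at a time. In `C=C[N:6]=[N+:7]=[N-:1]` the chain of three nitrogens runs N6, N7, N1, with a vinyl group on N6. In `C/[CH:8]=[CH:3]/[N+](=O)[O-]` the double bond C8-C3 carries a methyl group on C8 and a nitro group on C3. N6 bonds to the carbon with the methyl group, and N1 bonds to the carbon with the nitro group. C8-C3 drops to a single bond, and so does N6-N7. The product `C=C[N:6]1[N:7]=[N:1][C@H:3]([N+](=O)[O-])[C@H:8]1C` has a five-membered ring of N6, N7, N1, C3 and C8, and the vinyl, nitro and methyl groups stay where they were.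

As drawn, from left to right, this step is a 1,3-dipolar cycloaddition of an azide to an alkene.

The saddle point and the minima on both sides were optimised at B3LYP-D3(BJ)/def2-SVP, and each other level here is a single point on those geometries. What is open? How high does the saddle point lie above the two molecules? How much energy separates the two sides of the step? And how far does each number shift when the level changes?

One convention comes before any energy: unless something else is named, barriers are counted from the separated molecules and given in electronic energy, in the gas phase, at B3LYP-D3(BJ)/def2-SVP. For the height of the saddle point, the calculation finds a barrier of 12.5 kcal/mol at B3LYP-D3(BJ)/def2-SVP in the gas phase, in electronic energy, above the separated molecules. Between the two sides of the step stands a -26.7 kcal/mol reaction energy at B3LYP-D3(BJ)/def2-SVP in the gas phase, in electronic energy, between the separate, relaxed molecules of the two sides.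

Now we keep the structures and change the level. The single point at PBE0-D3(BJ)/def2-SVP yields a barrier of 12.1 kcal/mol at PBE0-D3(BJ)/def2-SVP//B3LYP-D3(BJ)/def2-SVP in the gas phase, in electronic energy, above the separated molecules. Going from B3LYP-D3(BJ)/def2-SVP to PBE0-D3(BJ)/def2-SVP//B3LYP-D3(BJ)/def2-SVP, in electronic energy in the gas phase, moves the barrier, counted from the separated molecules, by 0.4 kcal/mol: the two values count as about the same. For the two sides of the step, this single point carries a -34.2 kcal/mol reaction energy at PBE0-D3(BJ)/def2-SVP//B3LYP-D3(BJ)/def2-SVP in the gas phase, in electronic energy, between the separate, relaxed molecules of the two sides.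

The remaining level is ωB97X-D/def2-SVP. Its single point comes out with a barrier of 16.3 kcal/mol at ωB97X-D/def2-SVP//B3LYP-D3(BJ)/def2-SVP in the gas phase, in electronic energy, above the separated molecules, and the two sides of the step stand at a -33.0 kcal/mol reaction energy at ωB97X-D/def2-SVP//B3LYP-D3(BJ)/def2-SVP in the gas phase, in electronic energy, between the separate, relaxed molecules of the two sides. As for the shift, going from B3LYP-D3(BJ)/def2-SVP to ωB97X-D/def2-SVP//B3LYP-D3(BJ)/def2-SVP, in electronic energy in the gas phase, raises the barrier, counted from the separated molecules, by 3.8 kcal/mol.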